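`N#Cc1cc[c:8]([C:1](=O)[N:5]=[N+:6]=[N-:7])cc1>>N#Cc1cc[c:8]([N:5]=[C:1]=O)cc1.[N:6]#[N:7]`

`O=[C:1]([N:5]=[N+:6]=[N-:7])[c:8]1cccc(Cl)c1>>[N:7]#[N:6].O=[C:1]=[N:5][c:8]1cccc(Cl)c1`

Taken from left to right as drawn, each of the two reactions is a Curtius rearrangement.

Single change between the two structures: the aryl group on C1 is 4-cyanophenyl in the 4-cyanophenyl member and 3-chlorophenyl in the 3-chlorophenyl member. Left-hand side, each member: one molecule, an acyl azide, with the ring attached to C1 through C8 and the chain N5, N6, N7 also on C1, formal charges on N6 and N7. Right-hand side, each member: two molecules, an aryl isocyanate and dinitrogen, with no formal charges.

Bonds, the same for both members: C8-N5 is new on the right. C8-C1 and N5-N6 are gone. C1-N5 is single on the left and double on the right. N6-N7 is double on the left and triple on the right, and these two atoms make up the dinitrogen.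

Where the changed group sits: the ring hangs on C1 on the left and on N5 on the right, and its atom C8 is one whose bonds change. The substituents that differ are further off, on both sides. The cyano group stands on the ring carbon opposite C8; the chlorine stands on a ring carbon with one ring atom between it and C8.

A difference of 1.0 kcal/mol or less is too close to call; above that, the lower reaction energy is the more negative or less positive one; both reaction energies are defined alike: the difference between the separate, relaxed molecules of the two sides, with the left-hand side subtracted; the same structures, those optimised in the gas phase, are used in both media; what is compared throughout is the electronic reaction energy at B3LYP-D3(BJ)/def2-SVP.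

In the gas phase, -45.1 kcal/mol is computed as the reaction energy of the 4-cyanophenyl member, -44.2 kcal/mol as that of the 3-chlorophenyl member: a difference of 0.9 kcal/mol, too close to call.

In a conductor-like polarizable continuum model of toluene the 4-cyanophenyl member shows a reaction energy of -45.0 kcal/mol, the 3-chlorophenyl member one of -43.8 kcal/mol, so that the 4-cyanophenyl member lies 1.2 kcal/mol lower.

The 3-chlorophenyl member's reaction energy less the 4-cyanophenyl member's equals the energy of an exchange on paper, in which the 3-chlorophenyl member's reaction runs forwards and the 4-cyanophenyl member's backwards.

From the gas phase to the conductor-like model of toluene, +0.1 kcal/mol is the shift of the 4-cyanophenyl member's reaction energy and +0.4 kcal/mol that of the 3-chlorophenyl member's; the difference was +0.9 kcal/mol and becomes +1.2 kcal/mol: a change of 0.3 kcal/mol.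

Within the class (297 counted pairs from 203 reactions), signs aside, the median is 0.3 kcal/mol for a reaction energy's shift and 0.2 kcal/mol for a difference's change, and 0.5 kcal/mol bounds the change in eight pairs out of ten; a lower member can be named in the gas phase in 148 pairs: in the conductor-like model of toluene the same member is lower in 139, the other in none, and the call is too close in 9; this pair is one of the pairs counted for the class.

On a further pair from this class, take the difference as it stands in the gas phase and use that value in the conductor-like model of toluene: eight pairs out of ten stay within 0.5 kcal/mol; in 139 of the 148 ranked pairs the lower member stays the same; a difference changes by 0.2 kcal/mol in the median, a reaction energy on its own shifts by 0.3 kcal/mol: more, though not twice as much; agreement between the two settings is counted; the accuracy of the continuum model is a separate matter.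

This pair: a change of 0.3 kcal/mol in the difference, within the 0.5 kcal/mol that covers eight pairs in ten; no ranking can be given in the gas phase; in the conductor-like model of toluene the 4-cyanophenyl member is the lower.

How often such an estimate holds was counted on some computed cases of the class; for further cases it may hold less often.

B3LYP-D3(BJ)/def2-SVP puts the gas-phase reaction energies too high: on the same geometries ωB97M-V/def2-TZVP gives -54.0 kcal/mol for the 4-cyanophenyl member and -53.1 kcal/mol for the 3-chlorophenyl member.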